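What can be read off the drawings before any energy is asked for? The diene `Br[c:1]1[cH:7][cH:4]o[cH:8]1` is a ring of five atoms with one oxygen; C4 and C8 flank that oxygen, and the bromine stands on C1, next to C8. In `[CH2:5]=[CH:9]C(N)=O` the amide group sits on C9, while C5 is a bare methylene end. C4-C9 forms and C8-C5 forms, giving `NC(=O)[C@@H:9]1[CH2:5][C@H:8]2O[C@@H:4]1[CH:7]=[C:1]2Br`, in which the oxygen bridges C4 and C8.

How high should the climb be? The forecaster reasoned that the amide group would help the pairing of the two partners. It reasoned that the furan would be a reluctant diene because its ring stabilisation would have to be given up on the way. The bromine was thought to damp the ring's donor character slightly, and the forecaster judged that it would do little else. For the reaction energy, the forecaster argued that two new single bonds would be paid for with the alkene's pi bond, the ring's stabilisation and the cost of the bridged bicycle.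

Before any number, what does it refer to? The convention: what follows is electronic energy at ωB97M-V/def2-TZVP on geometries from B3LYP-D3(BJ)/def2-SVP in the gas phase wherever nothing else is named, with each barrier counted from the separated molecules. For this saddle point the calculation gives a barrier in electronic energy above the separated molecules at ωB97M-V/def2-TZVP//B3LYP-D3(BJ)/def2-SVP in the gas phase that comes to 16.7 kcal/mol. The blind forecast of 22.0 kcal/mol for the barrier in electronic energy above the separated molecules at ωB97M-V/def2-TZVP//B3LYP-D3(BJ)/def2-SVP in the gas phase came out 5.3 kcal/mol too high. Across the whole step the result is a reaction energy of -17.1 kcal/mol in electronic energy between the separate, relaxed molecules of the two sides at ωB97M-V/def2-TZVP//B3LYP-D3(BJ)/def2-SVP in the gas phase. On that second quantity, the blind forecast of -13.0 kcal/mol for the reaction energy in electronic energy between the separate, relaxed molecules of the two sides at ωB97M-V/def2-TZVP//B3LYP-D3(BJ)/def2-SVP in the gas phase came out 4.1 kcal/mol too high.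

Is that the only barrier one can quote? Next in line among the kinds of energy comes a barrier in electronic energy with zero-point energy above the separated molecules at ωB97M-V/def2-TZVP//B3LYP-D3(BJ)/def2-SVP in the gas phase that comes to 18.2 kcal/mol. The enthalpy of activation is the difference in heat content between the saddle point and the starting point, thermal terms included. Its value here is a barrier in enthalpy above the separated molecules at ωB97M-V/def2-TZVP//B3LYP-D3(BJ)/def2-SVP in the gas phase that comes to 17.4 kcal/mol. What does the free energy say? The harmonic treatment yields a barrier in free energy (harmonic, 1 atm) above the separated molecules at ωB97M-V/def2-TZVP//B3LYP-D3(BJ)/def2-SVP in the gas phase that comes to 31.4 kcal/mol. With the low modes handled otherwise, one finds a barrier in free energy (low modes after Grimme, 1 atm) above the separated molecules at ωB97M-V/def2-TZVP//B3LYP-D3(BJ)/def2-SVP in the gas phase that comes to 32.0 kcal/mol. Changing the standard state leaves a barrier in free energy (low modes after Grimme, 1 M) above the separated molecules at ωB97M-V/def2-TZVP//B3LYP-D3(BJ)/def2-SVP in the gas phase that comes to 30.1 kcal/mol.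

And from where is the count taken? With the other zero the same saddle point shows a barrier in electronic energy above the complex of the two partners at ωB97M-V/def2-TZVP//B3LYP-D3(BJ)/def2-SVP in the gas phase that comes to 20.9 kcal/mol. In free energy from that zero it stands as a barrier in free energy (low modes after Grimme, 1 atm) above the complex of the two partners at ωB97M-V/def2-TZVP//B3LYP-D3(BJ)/def2-SVP in the gas phase that comes to 23.5 kcal/mol.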